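On seeing `NC(=O)[N+:1]([O-:3])(O)[C:2](N)=O` next to `N[C:2](=O)[O:3][N:1](O)C(N)=O`, the forecaster thought of a carbamoyl group shifting from the charged nitrogen N1 to the neighbouring oxide oxygen O3. The drawn structures say as much. N1 carries a formal positive charge and four substituents: a hydroxyl group, the oxide O3 with its formal negative charge, and two carbamoyl groups, one of them attached through C2. In the product C2 is bonded to O3, and N1 is neutral with three substituents. The bond C2-O3 forms and the bond N1-C2 breaks, and N1, C2 and O3 make up a ring of three atoms at the transition state.

The forecaster reasoned that the oxide would attack C2 as a nucleophile attacks an acyl carbon, and that such a group should migrate easily. It reasoned further that the charge separation in the reactant should make it a high-energy species, so that the step would be strongly downhill. From this the forecaster concluded that the saddle point would come early. The breaking bond was expected to be only slightly stretched, while the forming bond was expected to be still long. For the barrier the forecaster expected an intermediate height, since a three-membered ring would still have to be passed while charge relief and acyl character should bring the cost down.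

The geometry comes first. The optimised reactant has an N1-C2 distance of 1.56 Å at the reactant end of the path. At the saddle point, characterised by a single imaginary frequency of 439i cm-1, the same bond shows an N1-C2 distance of 1.56 Å at the transition state. For this bond, the forecast of 1.62 Å for N1-C2 came out 0.06 Å too long, which counts as a hit. The other contact of the migrating carbon appears with a C2-O3 distance of 1.71 Å, to be set beside a C2-O3 distance of 1.38 Å at the product end of the path. The blind forecast of 1.85 Å for C2-O3 at the transition state came out 0.14 Å too long, which counts as a hit. The motion along the imaginary mode is divided between the two bonds as follows: of the stretching of the two forming and breaking bonds in the imaginary mode, C2-O3 makes up 85%.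

How far has the bonding changed at that point? A convention is needed for this question: charges are IAO charges and bond orders are Wiberg bond orders in the IAO basis, at B3LYP-D3(BJ)/def2-SVP. The calculation assigns a C2-O3 bond order of 0.44 at the transition state and an N1-C2 bond order of 0.65. Expressed as progress, C2-O3 has covered 40% of the way to its product bond order, and N1-C2 has covered 14% of the way to its product bond order. Averaged over both, the two forming and breaking bonds have made 27% of their change in bond order on average. As to where the saddle point lies along the path, the blind forecast that the transition state would be early holds: the saddle point is early.

The energies remain, and they too need a convention: unless something else is named, an energy here is an electronic energy at ωB97M-V/def2-TZVP on geometries from B3LYP-D3(BJ)/def2-SVP in the gas phase, and a barrier is counted from the minimum at the reactant end of the path. Between the two minima the computed path spans a reaction energy of -29.4 kcal/mol in electronic energy between the minima at the two ends of the path at ωB97M-V/def2-TZVP//B3LYP-D3(BJ)/def2-SVP in the gas phase. Two other functionals were applied to the same geometries. One yields a 16.3 kcal/mol barrier in electronic energy above the minimum at the reactant end of the path at B3LYP-D3(BJ)/def2-SVP in the gas phase. Another yields an 11.7 kcal/mol barrier in electronic energy above the minimum at the reactant end of the path at M06-2X/def2-TZVP//B3LYP-D3(BJ)/def2-SVP in the gas phase. The reference treatment arrives at a 12.8 kcal/mol barrier in electronic energy above the minimum at the reactant end of the path at ωB97M-V/def2-TZVP//B3LYP-D3(BJ)/def2-SVP in the gas phase. On the height of this climb, the blind forecast of 22.0 kcal/mol for the barrier in electronic energy above the minimum at the reactant end of the path at ωB97M-V/def2-TZVP//B3LYP-D3(BJ)/def2-SVP in the gas phase came out 9.2 kcal/mol too high.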